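`c1c[c:6]c(c(c1O)[C@@H]1NN(C(C)=O)[C@@H](c2ccc(C)cc2)C1)OC[CH:2]=[CH2:3]`

Student: What happens between this aryl radical and the allyl chain next to it?

Tutor: How much does it cost C6 to bond to the terminal carbon of that chain? Let us begin with the drawn structures: `c1c[c:6]c(c(c1O)[C@@H]1NN(C(C)=O)[C@@H](c2ccc(C)cc2)C1)OC[CH:2]=[CH2:3]>>C(=O)(N1N[C@H](C[C@@H]1c1ccc(cc1)C)c1c(cc[c:6]2[CH2:3][CH:2]COc21)O)C`. In kind, the step is a six-membered ring closure by an aryl radical onto an allyl group.

C6 is the ring carbon drawn as the radical centre. The ring carbon beside it carries the oxygen of the chain, and a methylene group joins that oxygen to C2, which is doubly bonded to the terminal C3. One bond forms, C3-C6, and no drawn bond breaks. C3-C2 turns into a single bond, and in the product the radical sits on C2. Elsewhere on the aromatic ring stand a hydroxyl group and a five-membered ring with two nitrogens, which carries an acetyl group and a methylphenyl group.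

So what does the saddle point look like: how far apart are C3 and C6, and how long is C3-C2? The forming bond appears as C3-C6 at 2.29 Å at the saddle, with C3-C2 of length 1.35 Å in the transition structure. Compare C3-C2 at 1.32 Å at the reactant end. The new ring has C3-C6 at 1.51 Å at the path's end, with C3-C2 at 1.48 Å in the path's last minimum.

How high is the climb to that geometry? For the energies, the scale is gas-phase electronic energy, from the path's first minimum. Geometries and energies come from a neural network potential, OrbMol v2. The step has a barrier of 8.4 kcal/mol. And where does the step finish? The calculation finds a reaction energy of -38.9 kcal/mol from one end of the path to the other. The barrier is that of a single initial conformer. The potential stands in for ωB97M-V in def2-TZVPD.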